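`COC[C:6](COC)=[C:2]=O.C[C:3]#[CH:8]`

Note to self, ketene plus alkyne. Two methoxymethyl groups sit on C6 of the ketene `COC[C:6](COC)=[C:2]=O`, and C6 is double-bonded to C2, which is double-bonded in turn to the oxygen. The alkyne `C[C:3]#[CH:8]` is propyne, with a methyl group on C3, a hydrogen on C8 and a triple bond between those two carbons. The product side is a single molecule, `COC[C:6]1(COC)[C:2](=O)[CH:8]=[C:3]1C`. As drawn, from left to right, this step is a [2+2] cycloaddition of a ketene with an alkyne to a cyclobutenone.

Two bonds are new on the product side: C6-C3 forms between the ketene carbon with the methoxymethyl groups and the alkyne carbon with the methyl group, and C2-C8 forms between the carbonyl carbon and the alkyne carbon with the hydrogen. C6-C2 drops to a single bond. C8-C3 is drawn double in the product, against triple in the alkyne. No bond between the labelled atoms is gone outright. In the product, C6 has four carbon neighbours: the two methylene carbons of its methoxymethyl groups, C2 and C3. C2 is a ketone carbon between C6 and C8. C3 has C6, C8 and its methyl group as neighbours, and C8 has C2, C3 and its hydrogen. Atom for atom, the product is a one-to-one adduct, with nothing split off.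

Only the level of the energy changes: the geometries are those of B3LYP-D3(BJ)/def2-SVP; the comparison is of electronic energies in the gas phase; each reaction energy is taken between the separate, relaxed molecules of the two sides. This step's reaction energy is -38.5 kcal/mol at M06-2X/def2-TZVP and -42.8 kcal/mol at ωB97M-V/def2-TZVP: the reaction energy shifts by -4.3 kcal/mol. Within the class, over 76 counted steps, shifts run from -4.7 kcal/mol to -2.7 kcal/mol in eight cases of ten, with a median of -3.7 kcal/mol; this step is among those counted and lies inside that span. Given a further step of the class, take 3.7 kcal/mol off its reaction energy at M06-2X/def2-TZVP to estimate the one at ωB97M-V/def2-TZVP, allowing 1.0 kcal/mol, that span's farthest reach from its median; that margin is on the change of level alone. This step by the rule: -38.5 kcal/mol less 3.7 kcal/mol comes to -42.2 kcal/mol; at ωB97M-V/def2-TZVP the calculation gives -42.8 kcal/mol, a gap of 0.6 kcal/mol, inside the margin.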